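What stands on each side of this step, and which bonds between its labelled atoms are new and which are gone? The reaction as drawn is `C[C@@H:9](c1cc(F)cc(F)c1)[c:8]1[n:7][o:3][c:1](=O)[o:2]1>>C[C@@H:9](c1cc(F)cc(F)c1)[N:7]=[C:8]=[O:2].O=[C:1]=[O:3]`. The step drawn here, read from left to right, is a loss of carbon dioxide from a dioxazolone to an isocyanate (the Lossen type).

The reactant is one molecule built around a five-membered ring of two carbons, one nitrogen and two oxygens. C8 of this ring carries C9, and C9 bears a methyl group, one hydrogen and a phenyl ring with two fluorine atoms, each meta to the ring carbon bound to C9. Within the ring, C8 stands between N7 and O2, with a double bond to N7. O3 links N7 to C1, and C1 holds a carbonyl oxygen outside the ring and is bonded to O2.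

The product side holds two separate molecules. One is the isocyanate, in which N7 is bonded to C9 and doubly bonded to C8, and O2 is the terminal oxygen on C8. The other is carbon dioxide, with C1 between O3 and the oxygen that was the carbonyl oxygen of the ring.

C9-N7 forms, as C9 passes from C8 to N7. C9 is drawn as a stereocentre on both sides, with N7 in the place that C8 holds in the reactant. C9-C8 breaks, N7-O3 breaks and C1-O2 breaks. C8-O2 rises to a double bond, and O3-C1 rises to a double bond.

The geometries come from B3LYP-D3(BJ)/def2-SVP and stay the same at both levels; the comparison is of electronic energies in the gas phase; each reaction energy is taken between the separate, relaxed molecules of the two sides. At B3LYP-D3(BJ)/def2-SVP this step's reaction energy is -40.5 kcal/mol; at ωB97M-V/def2-TZVP it is -37.4 kcal/mol, a shift of +3.1 kcal/mol. In this class, with 256 steps counted, the same change of level shifts the reaction energy by +3.1 kcal/mol in the median, by +2.8 kcal/mol to +3.5 kcal/mol in eight of ten; among those counted, this step lies inside that span. On a further step of the class, its reaction energy at B3LYP-D3(BJ)/def2-SVP plus 3.1 kcal/mol stands for the one at ωB97M-V/def2-TZVP, usually to within 0.4 kcal/mol (how far that span reaches from its median); such a margin covers the move from one level to the other and says nothing of the error left at the second. On this step -40.5 kcal/mol plus 3.1 kcal/mol gives -37.4 kcal/mol, which is the value computed at ωB97M-V/def2-TZVP to the tenth.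

How often such an estimate holds was counted on some computed cases of the class; for further cases it may hold less often.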